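Student: How high is the barrier when these two molecules close to the ring, and what does the transition state look like?

Tutor: Let me begin with somebody who saw only the drawings. The forecaster thought at once of a cycloaddition of a three-atom unit onto a double bond. The forecaster reasoned that both new bonds would be made in a single event, though unevenly. It reasoned that the carbon end of the three-atom unit should be its reactive end, and it mistook the alkene carbon bearing the acetoxy group for the nucleophilic one, which in an enol ester is normally the other alkene carbon. The carbon-carbon contact was therefore expected to be the tighter of the two at the saddle point. The carbon-oxygen contact was expected to stay longer, because the forecaster thought such bonds form late by nature and because the two methyl groups should get in the way of the approach. For the barrier, the forecaster argued that additions of this kind should be accessible, that the three substituents on the alkene should make this one harder, and that the acetoxy group should help somewhat. The forecaster assumed that the binding of the complex would have to be paid back on top. With long forming bonds and such a barrier, the saddle point was expected to come early.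

Now the structures themselves. To fix the names, partner A is `C=C[C:1]#[N+:9][O-:4]`, which bears C1, O4 and N9, and partner B is `CC(=O)O[CH:2]=[C:3](C)C`, which bears C2 and C3. The whole change is `C=C[C:1]#[N+:9][O-:4].CC(=O)O[CH:2]=[C:3](C)C>>C=C[C:1]1=[N:9][O:4][C:3](C)(C)[C@H:2]1OC(C)=O`. C1-C2 forms and O4-C3 forms, so a ring closes. In the product `C=C[C:1]1=[N:9][O:4][C:3](C)(C)[C@H:2]1OC(C)=O` C2 carries the acetoxy group and C3 carries both methyl groups. At the transition state the reacting atoms form a ring of five atoms.

Take the geometry of that ring next. The optimised saddle point has C1-C2 measuring 2.19 Å at the transition state. On this distance, the forecast of 2.15 Å for C1-C2 was 0.04 Å too short, which counts as a hit. The other contact appears as O4-C3 measuring 2.34 Å. The forecast of 2.45 Å for O4-C3 was 0.11 Å too long, which counts as a hit.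

How far have the bonds come at this point? A word on definitions is needed here: charges are IAO charges and bond orders are Wiberg bond orders in the IAO basis, at B3LYP-D3(BJ)/def2-SVP. By that count, C1-C2 has covered 32% of the way to its product bond order at the transition state, and O4-C3 has covered 22% of the way to its product bond order. In the calculation, the two forming bonds have made 27% of their change in bond order on average. As to where the saddle point lies on the path, the blind forecast that the transition state would be early holds: the transition state is early.

What does it cost to get there? The convention comes before any energy: the level is ωB97M-V/def2-TZVP//B3LYP-D3(BJ)/def2-SVP in the gas phase and the energies are given in electronic energy, unless something else is named; a barrier is counted from the complex of the two partners. Splitting the climb into its parts, the 21.2 kcal/mol of electronic energy to distort partner A, the 7.3 kcal/mol of electronic energy to distort partner B and the electronic interaction energy of -18.6 kcal/mol between them add up to the barrier of 9.9 kcal/mol in electronic energy above the separated molecules at B3LYP-D3(BJ)/def2-SVP in the gas phase. The end of the path is reached with a reaction energy of -42.9 kcal/mol in electronic energy between the minima at the two ends of the path at ωB97M-V/def2-TZVP//B3LYP-D3(BJ)/def2-SVP in the gas phase. Your actual question is answered by a barrier in electronic energy above the complex of the two partners at ωB97M-V/def2-TZVP//B3LYP-D3(BJ)/def2-SVP in the gas phase that comes to 21.8 kcal/mol. Concerning that height, the blind forecast of 14.0 kcal/mol for the barrier in electronic energy above the complex of the two partners at ωB97M-V/def2-TZVP//B3LYP-D3(BJ)/def2-SVP in the gas phase was 7.8 kcal/mol too low.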